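`FC(F)(F)[C:1]([CH:3]=[C:2]=[O:7])=[O:5].Fc1ccc([C:8]#[CH:10])cc1>>Fc1ccc(-[c:8]2[c:2](=[O:7])[cH:3][c:1](C(F)(F)F)[o:5][cH:10]2)cc1`

`FC(F)(F)[C:1]([CH:3]=[C:2]=[O:7])=[O:5].C[Si](C)(C)[C:8]#[CH:10]>>C[Si](C)(C)[c:8]1[c:2](=[O:7])[cH:3][c:1](C(F)(F)F)[o:5][cH:10]1`

The two reactions shown share their class: either one, taken from left to right as drawn, is a [4+2] cycloaddition of an alpha-oxoketene with an alkyne to a 4H-pyran-4-one.

Same left-hand partner in both reactions: the alpha-oxoketene, where C1 bears the trifluoromethyl group and a double bond to O5, C3 carries one hydrogen and links C1 to the ketene carbon C2, and C2 carries O7. The other left-hand partner is a terminal alkyne, with the triple bond C8-C10 and a hydrogen on C10. The right-hand side of each reaction is one molecule holding a six-membered ring. Going round that ring, the atoms are O5, C10, C8, C2, C3, C1, and O7 is the carbonyl oxygen on C2.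

The bond changes are shared by the two members. Two bonds form: O5-C10 and C2-C8. No bond breaks outright. O5-C1 drops to a single bond, C3-C2 drops to a single bond, C1-C3 rises to a double bond, and the triple bond C8-C10 drops to a double bond.

One group differs, the substituent on C8. In the 4-fluorophenyl member it is a benzene ring with fluorine para to C8; in the trimethylsilyl member it is a silicon atom with three methyl groups. On both sides it stands directly on C8, an atom whose bonds change: on the left an alkyne carbon, on the right a ring carbon between C10 and C2.

Reactants and products keep their gas-phase structures, and the solvent model is applied to these in a single-point calculation; neither the kind of energy nor the level changes: each number is an electronic reaction energy at B3LYP-D3(BJ)/def2-SVP; both reaction energies are defined alike: the difference between the separate, relaxed molecules of the two sides, with the left-hand side subtracted; a difference of 1.0 kcal/mol or less is too close to call; above that, the lower reaction energy is the more negative or less positive one. Taken in the gas phase, the reaction energy is -61.2 kcal/mol in the 4-fluorophenyl member's case and -60.3 kcal/mol in the trimethylsilyl member's; the two differ by 0.9 kcal/mol: too close to call. The 4-fluorophenyl member has a reaction energy of -59.7 kcal/mol in a conductor-like polarizable continuum model of acetonitrile, the trimethylsilyl member one of -58.0 kcal/mol, so that the 4-fluorophenyl member lies 1.7 kcal/mol lower. On paper, the trimethylsilyl member's reaction forwards and the 4-fluorophenyl member's backwards add up to an exchange, whose energy is the trimethylsilyl member's reaction energy less the 4-fluorophenyl member's. Putting the conductor-like model of acetonitrile in place of the gas phase shifts the 4-fluorophenyl member's reaction energy by +1.5 kcal/mol and the trimethylsilyl member's by +2.3 kcal/mol; the difference reads +0.9 kcal/mol in the gas phase and +1.7 kcal/mol in the conductor-like model of acetonitrile and so changes by 0.8 kcal/mol. From 229 reactions of this class 333 pairs were formed and counted: one reaction energy shifts by 0.9 kcal/mol and a pair's difference by 0.4 kcal/mol (median sizes); in eight pairs out of ten the difference changes by 1.1 kcal/mol at most; of 217 pairs with a lower member in the gas phase, that member is still the lower in the conductor-like model of acetonitrile in 196, the other one in 1, and the call is too close in 20; the pairs counted for the class include this pair. Given a further pair from this class, the difference in the gas phase is kept as the estimate in the conductor-like model of acetonitrile, with 1.1 kcal/mol either way covering eight cases out of ten; of the 217 ranked pairs the ranking survives in 196; a difference changes by 0.4 kcal/mol in the median, a reaction energy on its own shifts by 0.9 kcal/mol: at least twice as much; whether the continuum model is right in itself, these counts do not say. In this pair the difference changes by 0.8 kcal/mol, within the rule's 1.1 kcal/mol; and a ranking is possible in the conductor-like model of acetonitrile (the 4-fluorophenyl member lower) but not in the gas phase.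

How often such an estimate holds was counted on some computed cases of the class; for further cases it may hold less often.

The gas-phase reaction energies are better taken from ωB97M-V/def2-TZVP, which on the same geometries gives -54.8 kcal/mol for the 4-fluorophenyl member and -52.4 kcal/mol for the trimethylsilyl member. By those values the 4-fluorophenyl member has the lower reaction energy.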